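Which bonds have to be made and broken here? Read them off the drawing: `c1(cnc(-c2nc(CC(=O)NCC)c(C)s2)[c:5]([O-:3])c1C)C#N.C[CH2:6][Br:7]>>C(NCC)(Cc1nc(sc1C)-c1ncc(c(C)[c:5]1[O:3][CH2:6]C)C#N)=O.[Br-:7]`. O3-C6 forms and C6-Br7 breaks. In the substrate, O3 is bonded to the ring carbon C5 and bears the formal negative charge. In the bromoethane, C6 is the methylene carbon that carries Br7. In the products, O3 is bonded to C6 and Br7 stands alone as bromide. In kind, the step is a halide displacement at carbon by an aryloxide.

So how high is the barrier of this step? And when you say "the barrier", which number do you mean? One saddle point can be quoted as several different numbers, all of them correct, so let us go through them one at a time.

For what comes next, the scale is gas-phase electronic energy, from the isolated molecules, where nothing else is named. The source of the structures and energies is OrbMol v2, a neural network potential. Begin with the bare electronic energy, where the calculation returns a 6.5 kcal/mol barrier, in electronic energy, above the isolated molecules. The barrier is that of a single initial conformer.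

What changes when you move to another kind of energy? The treatment of low modes after Grimme gives each vibration an entropy between that of a harmonic oscillator and that of a free rotor, the softer the vibration the closer to the rotor, while zero-point energy and enthalpy stay harmonic. With that in hand, on the scale of free energy (298 K and 1 atm, Grimme's treatment of low modes), the barrier from the separate molecules lies 13.2 kcal/mol higher than in electronic energy. Quote the saddle point this way and you have a 19.7 kcal/mol barrier, in free energy, above the isolated molecules.

Now return to electronic energy and ask a different question: from where do you count? You have two partners here, and they offer you two zeros. From the partners' complex the electronic barrier is 7.2 kcal/mol higher than from the isolated molecules. The same saddle point then carries a 13.7 kcal/mol barrier, in electronic energy, above the complex of both partners. Switch the kind of energy once more and you get a 14.0 kcal/mol barrier, in free energy, above the two partners' complex. The potential approximates ωB97M-V in def2-TZVPD.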